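I start with what the forecaster could see: the structures, the bonds that change, the level and the medium. It could see no number of the calculation. Here is the step as drawn: `FC(F)(F)[C:7](=[O:1])[O:8][CH2:4][CH:2]1CCCC1>>FC(F)(F)[C:7]([OH:1])=[O:8].C1CC[C:2](=[CH2:4])C1`. The step drawn here, read from left to right, is an ester pyrolysis (syn elimination of an acid from a carboxylic or carbonic ester).

I read the drawing atom by atom. C7 carries the trifluoromethyl group, the carbonyl oxygen O1 and the ester oxygen O8. O8 is joined to the methylene carbon C4. C4 is joined to C2, a carbon of a five-membered ring. C2 carries H2. The drawn changes are clear: H2-O1 forms, H2-C2 breaks and C4-O8 breaks. In the products, C2-C4 rises to a double bond, O8-C7 rises to a double bond and C7-O1 drops to a single bond. At the transition state the reacting atoms form a ring of six atoms: O1, C7, O8, C4, C2 and H2.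

Now the forecaster's reasoning. The forecaster pictured O1 pulling H2 off C2 with C4-O8 letting go in the same event. The forecaster reasoned that the elimination would be demanding because a strong carbon-hydrogen bond and a carbon-oxygen bond would both break in one step. It reasoned that the trifluoromethyl group would make the carboxylate a better leaving group and lower the barrier. It judged that this help would leave the barrier demanding. The forecaster guessed a figure for the barrier from that balance. The forecaster pictured C4-O8 as well stretched at the transition state. It pictured H2 in transit between C2 and O1. The forecaster concluded that this balance would make the transition state central.

I turn to the calculation. The level is ωB97M-V/def2-TZVP//B3LYP-D3(BJ)/def2-SVP in the gas phase and the energies are given in free energy (harmonic, 1 M), unless something else is named; a barrier is counted from the reactant at its lowest located minimum. I take the two ends of the step: they differ by a reaction energy of 4.4 kcal/mol in free energy (harmonic, 1 M) between the separate, relaxed molecules of the two sides at ωB97M-V/def2-TZVP//B3LYP-D3(BJ)/def2-SVP in the gas phase. For the climb itself, the calculation gives a barrier in free energy (harmonic, 1 M) above the reactant at its lowest located minimum at ωB97M-V/def2-TZVP//B3LYP-D3(BJ)/def2-SVP in the gas phase that comes to 46.3 kcal/mol. The blind forecast of 42.0 kcal/mol for the barrier in free energy (harmonic, 1 M) above the reactant at its lowest located minimum at ωB97M-V/def2-TZVP//B3LYP-D3(BJ)/def2-SVP in the gas phase was 4.3 kcal/mol too low.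

Next, the geometry. On the old side of the hydrogen I find H2-C2 measuring 1.10 Å at the reactant end of the path, then H2-C2 measuring 1.25 Å at the transition state. On its new side the acid has H2-O1 measuring 0.99 Å at the product end of the path, and the optimised structure has H2-O1 measuring 1.39 Å at the transition state. The forecast of 1.30 Å for H2-O1 was 0.09 Å too short, which counts as a hit.

On the leaving side I have C4-O8 measuring 1.45 Å at the reactant end of the path, then C4-O8 measuring 2.08 Å at the transition state. The forecast of 2.05 Å for C4-O8 was 0.03 Å too short, which counts as a hit.

Lengths are settled, so I go on to electrons. Charges are IAO charges and bond orders are Wiberg bond orders in the IAO basis, at B3LYP-D3(BJ)/def2-SVP. The three drawn changes show H2-O1 with a bond order of 0.29 at the transition state, H2-C2 with a bond order of 0.52 and C4-O8 with a bond order of 0.32. The other ring bonds show C2-C4 with a bond order of 1.36, O8-C7 with a bond order of 1.49 and C7-O1 with a bond order of 1.45. I also want two atoms at both ends. The migrating atom has H2 with a charge of 0.13 e at the reactant end of the path and H2 with a charge of 0.27 e at the transition state. The ester oxygen has O8 with a charge of -0.32 e at the reactant end of the path and O8 with a charge of -0.45 e at the transition state.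

How far has each bond come? H2-O1 has covered 38% of the way to its product bond order. H2-C2 has covered 46% of the way to its product bond order. C4-O8 has covered 64% of the way to its product bond order. C4-O8 is further along than H2-O1 at the transition state. On average the three forming and breaking bonds stand at 50% of their change in bond order at the transition state. Along the path the bonds change in one stage. The blind forecast that the transition state would be central holds: the transition state is central.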